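Bonds to track in `C[Se:4]C1CC1.CC(C)[C:9](=[O:7])[O:2][OH:1]>>C[Se@@:4](C1CC1)=[O:1].CC(C)[C:9]([OH:7])=[O:2]`: Se4-O1 forms, O1-O2 breaks, O1-H1 breaks, H1-O7 forms. Reading the drawing: Se4 carries a methyl group and a three-membered ring, so it starts with two neighbours and ends with three, the new one being O1. O1 holds H1 and is joined to O2, and O2 sits on C9. C9 also bears O7 as its carbonyl oxygen, plus an isopropyl group. H1 ends on O7, so O7 becomes the hydroxyl oxygen of the acid that comes out; C9-O7 drops to a single bond and O2-C9 rises to a double bond. The step drawn here, read from left to right, is an oxidation of a selenide to the selenoxide by a peracid.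

Questions for later me. How high is the saddle point of this step? How many numbers can go by the name "the barrier" for that one saddle point, and where does each of them stand? And where does the path end in energy?

Convention, so I stop mixing things up. The setting, unless another is named: electronic energy, ωB97M-V/def2-TZVP//B3LYP-D3(BJ)/def2-SVP, the gas phase, with a barrier measured from the separated molecules.

Start with the plain electronic number: the two molecules face a barrier that comes to 11.3 kcal/mol above the separated molecules, in electronic energy at ωB97M-V/def2-TZVP//B3LYP-D3(BJ)/def2-SVP in the gas phase. Everything from here on belongs to that same saddle point, and only the kind of energy changes.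

Zero-point energy comes next, and with it the step has a barrier that comes to 11.2 kcal/mol above the separated molecules, in electronic energy with zero-point energy at ωB97M-V/def2-TZVP//B3LYP-D3(BJ)/def2-SVP in the gas phase.

Then enthalpy. The enthalpy of activation is the difference in enthalpy between the saddle point and the starting molecules. For this step the calculation arrives at a barrier that comes to 11.3 kcal/mol above the separated molecules, in enthalpy at ωB97M-V/def2-TZVP//B3LYP-D3(BJ)/def2-SVP in the gas phase.

Now free energy, beginning with the plain harmonic treatment, which brings a barrier that comes to 22.9 kcal/mol above the separated molecules, in free energy (harmonic, 1 atm) at ωB97M-V/def2-TZVP//B3LYP-D3(BJ)/def2-SVP in the gas phase. Treating the low modes after Grimme gives a barrier that comes to 24.2 kcal/mol above the separated molecules, in free energy (low modes after Grimme, 1 atm) at ωB97M-V/def2-TZVP//B3LYP-D3(BJ)/def2-SVP in the gas phase.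

The standard state is the remaining switch. On the other standard state, the harmonic treatment carries a barrier that comes to 21.0 kcal/mol above the separated molecules, in free energy (harmonic, 1 M) at ωB97M-V/def2-TZVP//B3LYP-D3(BJ)/def2-SVP in the gas phase. With the Grimme low modes on that standard state, the step has a barrier that comes to 22.3 kcal/mol above the separated molecules, in free energy (low modes after Grimme, 1 M) at ωB97M-V/def2-TZVP//B3LYP-D3(BJ)/def2-SVP in the gas phase.

Last question: where the path ends. The path has a -40.9 kcal/mol reaction energy between the minima at the two ends of the path, in electronic energy at ωB97M-V/def2-TZVP//B3LYP-D3(BJ)/def2-SVP in the gas phase. It also carries a -38.6 kcal/mol reaction energy between the minima at the two ends of the path, in electronic energy at B3LYP-D3(BJ)/def2-SVP in the gas phase.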